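Study notes on this ring, read off the drawing before any numbers come in. The step as drawn: `CC(=O)N1[CH2:3][CH:6]=[C:9](c2cccc(F)c2)[CH2:8]1>>CC(=O)n1[cH:3][cH:6][c:9](-c2cccc(F)c2)[cH:8]1.[H][H]`. The step drawn here, read from left to right, is a loss of dihydrogen from a five-membered ring (a 1,4-elimination across the ring).

Now the atoms. The ring holds five atoms: the nitrogen, C3, C6, C9 and C8. The nitrogen carries an acetyl group and is bonded to both C3 and C8, so each departing hydrogen stands on a carbon attached straight to the amide nitrogen. H3 sits on C3, H8 sits on C8. The other ring neighbour of C3 is C6, and the other ring neighbour of C8 is C9. C9 bears the fluorophenyl group, which puts that group right next to C8, with C6 standing between it and C3. The fluorine sits on the phenyl ring, and nothing drawn changes at it or at the acetyl group. C6-C9 is the one double bond of the ring in the reactant.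

What has to happen, going by the drawing: H3-C3 and C8-H8 break, H3-H8 forms, and the two hydrogens leave as one molecule. Written with alternating bonds, the product ring has C3-C6 and C9-C8 gaining double-bond character, while C6-C9 drops to a single bond.

Two conventions for these notes. Here, unless something else is named, an energy here is an electronic energy at B3LYP-D3(BJ)/def2-SVP in the gas phase and a barrier is counted from the minimum at the reactant end of the path. Also, by bond order is meant the Wiberg bond order in the IAO basis.

The path runs in one stage. Where along it does the saddle point sit?

The transition state lies at 37% of the stretch of the path in which the bonds change. How high is that saddle point? The climb comes out as a barrier that comes to 58.0 kcal/mol in electronic energy above the minimum at the reactant end of the path at B3LYP-D3(BJ)/def2-SVP in the gas phase. Beside it goes a barrier that comes to 60.6 kcal/mol in electronic energy above the minimum at the reactant end of the path at ωB97M-V/def2-TZVP//B3LYP-D3(BJ)/def2-SVP in the gas phase.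

How much of the bond change is done at the transition state? The three forming and breaking bonds have made 46% of their change in bond order at the transition state, on average: by that measure (under 40% early, over 60% late) it is central; where it lies on the way, in per cent of the stretch, is another measure. And do H3-C3, C8-H8 and H3-H8 change together or one after the other? Along the path H3-C3 and C8-H8 change together, and along the path H3-C3 and H3-H8 change together.

Now the two hydrogens: watch H3-H8, with H3-C3 and C8-H8 beside it. The point at 51% of the stretch of the path in which the bonds change has an electronic energy at B3LYP-D3(BJ)/def2-SVP in the gas phase of 53.2 kcal/mol above the minimum at the reactant end of the path, with 0.90 Å for H3-H8 (bond order 0.66), 1.68 Å for H3-C3 (0.25), 1.65 Å for C8-H8 (0.26). Then the same three labels once more, with C3 and C8 as the atoms to look at. The point at 99% of that stretch has an energy of 28.1 kcal/mol, with 0.77 Å for H3-H8 (bond order 0.93), 2.14 Å for H3-C3 (0.04), 2.11 Å for C8-H8 (0.05).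

From the point at 99% of that stretch the energy has 13.3 kcal/mol yet to fall to the minimum at the product end of the path. The step as a whole comes to a reaction energy of 14.8 kcal/mol in electronic energy between the minima at the two ends of the path at B3LYP-D3(BJ)/def2-SVP in the gas phase.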